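The bonds to make in `Fc1ccc([N:6]=[N+:3]=[N-:9])cc1.COCC[C:4]#[CH:2]>>COCC[c:4]1[n:6](-c2ccc(F)cc2)[n:3][n:9][cH:2]1` are N6-C4 and N9-C2. N6 is the azide nitrogen that carries the fluorinated aryl ring, N3 is the middle nitrogen with the plus charge, and N9 is the end nitrogen with the minus charge. On the alkyne, C4 carries the methoxyethyl chain and C2 carries a hydrogen. Nothing has to be cut outright: N6-N3, N3-N9 and C4-C2 stand in the product as well, as ring bonds. The drawn product has the aryl ring on N6 and the chain on C4, with those two atoms bonded to each other.

The step drawn here, read from left to right, is a 1,3-dipolar cycloaddition of an azide to an alkyne.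

As someone who makes molecules, I have two plain questions for the calculation. How high is the pass between the starting molecules and the product, and where does the product end up relative to them? A third question comes with any computed barrier: how far does the figure differ at another level?

The saddle point, where the reacting atoms form a ring of five atoms, and the minima on both sides were optimised at B3LYP-D3(BJ)/def2-SVP. Every other level below is a single point on those structures. Unless something else is named, an energy here is an electronic energy at B3LYP-D3(BJ)/def2-SVP in the gas phase and a barrier is counted from the separated molecules. The azide and the alkyne have to cross a barrier of 13.7 kcal/mol at B3LYP-D3(BJ)/def2-SVP in the gas phase, in electronic energy, above the separated molecules to reach the saddle point. The step as a whole comes out with a -70.1 kcal/mol reaction energy at B3LYP-D3(BJ)/def2-SVP in the gas phase, in electronic energy, between the separate, relaxed molecules of the two sides.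

Next, the saddle point carries a barrier of 17.1 kcal/mol at B3LYP-D3(BJ)/def2-TZVP//B3LYP-D3(BJ)/def2-SVP in the gas phase, in electronic energy, above the separated molecules. Set against B3LYP-D3(BJ)/def2-SVP, B3LYP-D3(BJ)/def2-TZVP//B3LYP-D3(BJ)/def2-SVP raises the barrier, counted from the separated molecules, by 3.4 kcal/mol; both barriers are in electronic energy in the gas phase. The whole step comes to a -62.0 kcal/mol reaction energy at B3LYP-D3(BJ)/def2-TZVP//B3LYP-D3(BJ)/def2-SVP in the gas phase, in electronic energy, between the separate, relaxed molecules of the two sides.

Last, the azide and the alkyne meet a barrier of 18.1 kcal/mol at B3LYP/6-31G(d)//B3LYP-D3(BJ)/def2-SVP in the gas phase, in electronic energy, above the separated molecules. Set against B3LYP-D3(BJ)/def2-SVP, B3LYP/6-31G(d)//B3LYP-D3(BJ)/def2-SVP raises the barrier, counted from the separated molecules, by 4.4 kcal/mol; both barriers are in electronic energy in the gas phase. For the whole step there is a -62.1 kcal/mol reaction energy at B3LYP/6-31G(d)//B3LYP-D3(BJ)/def2-SVP in the gas phase, in electronic energy, between the separate, relaxed molecules of the two sides.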